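The fluoro member is drawn as `CO[C:6]1=[C:3](F)[CH2:8][C:2](=O)[O:9][CH2:5]1>>CO[C:6]([C:3](F)=[CH2:8])=[CH2:5].O=[C:2]=[O:9]`, and the acetoxy member as `CO[C:6]1=[C:3](OC(C)=O)[CH2:8][C:2](=O)[O:9][CH2:5]1>>CO[C:6]([C:3](OC(C)=O)=[CH2:8])=[CH2:5].O=[C:2]=[O:9]`. The pair shown is made of two reactions of a single class: from left to right as drawn, a retro-hetero-Diels-Alder loss of carbon dioxide from a 3,6-dihydro-2-pyranone to a diene each time.

Both reactions have one molecule on the left-hand side, a six-membered ring of five carbon atoms and one oxygen atom, and two molecules on the right-hand side, an open-chain diene and carbon dioxide. In the ring of either member, C6 carries a methoxy group and a double bond to C3, C8 is a methylene carbon, C2 is the carbonyl carbon, O9 is the ring oxygen, and C5 is a second methylene carbon, bonded to O9 and C6. On the right-hand side, C8-C2 is lost and C5-O9 is lost, which opens the ring and releases C2 and O9 as carbon dioxide. C8-C3 rises to a double bond. C6-C5 rises to a double bond. O9-C2 rises to a double bond. C3-C6 drops to a single bond. The one group that is changed stands on C3: a fluorine atom in the fluoro member, and an acetoxy group, bonded through an oxygen atom, in the acetoxy member. It stands on C3 on both sides, an atom whose bonds change, and C3 is next to C8 and C6.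

One definition serves both members: right-hand side less left-hand side, taken between the separate, relaxed molecules of the two sides; reactants and products keep their gas-phase structures, and the solvent model is applied to these in a single-point calculation; the level B3LYP-D3(BJ)/def2-SVP and electronic energy are common to the four reaction energies; a difference of 1.0 kcal/mol or less is too close to call; above that, the lower reaction energy is the more negative or less positive one. Taken in the gas phase, the reaction energy is -4.1 kcal/mol in the fluoro member's case and -1.0 kcal/mol in the acetoxy member's, so that the fluoro member lies 3.1 kcal/mol lower. The reaction energies in a conductor-like polarizable continuum model of acetonitrile are -1.4 kcal/mol (the fluoro member) and 2.6 kcal/mol (the acetoxy member): a difference of 4.0 kcal/mol, and the fluoro member lies lower. The acetoxy member's reaction energy less the fluoro member's equals the energy of an exchange on paper, in which the acetoxy member's reaction runs forwards and the fluoro member's backwards. The shifts from the gas phase to the conductor-like model of acetonitrile are +2.7 kcal/mol (the fluoro member) and +3.6 kcal/mol (the acetoxy member); the difference reads +3.1 kcal/mol in the gas phase and +4.0 kcal/mol in the conductor-like model of acetonitrile and so changes by 0.9 kcal/mol. For this class the count runs over 300 pairs, which draw on 247 reactions: a pair's difference changes by a median of 0.5 kcal/mol, against 3.2 kcal/mol for a reaction energy alone, both as sizes; in eight pairs out of ten the change is 1.0 kcal/mol or less; a lower member is named in the gas phase in 215 pairs; in the conductor-like model of acetonitrile that member stays lower in 198, gives way in 1, and the call is too close in 16; this pair is part of that count. In the case of one more pair from this class, carry the difference in the gas phase over unchanged; eight times out of ten the difference in the conductor-like model of acetonitrile lies within 1.0 kcal/mol of that; of the 215 ranked pairs the ranking survives in 198; the 0.5 kcal/mol of a difference compares with 3.2 kcal/mol for a reaction energy on its own: at least double; the accuracy of the continuum model is not what these counts test. For this pair the rule is off by 0.9 kcal/mol, a miss within the 1.0 kcal/mol that covers eight pairs in ten; the ranking is the same both times: the fluoro member lies lower in the gas phase and in the conductor-like model of acetonitrile.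

How often such an estimate holds was counted on some computed cases of the class; for further cases it may hold less often.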